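The starting structure is `C[C:2](=O)[C@@:1]1(C)[CH:7]=[CH:6][C:5](C)=[CH:4]1`. Its ring holds five carbon atoms and two double bonds. C1, the one saturated ring atom, carries a methyl group and an acetyl group, whose carbonyl carbon is C2. On one side of C1 stands C7, which bears a hydrogen and is joined to C6, also bearing a hydrogen. On the other side stands C4, which bears a hydrogen and is joined to C5, the ring carbon with the second methyl group.

The acetyl group can move from C1 to either neighbour, and in both cases C2-C1 breaks. One path is the shift to the remote carbon, `C[C:2](=O)[C@@:1]1(C)[CH:7]=[CH:6][C:5](C)=[CH:4]1>>C[C:2](=O)[C@@H:7]1[C:1](C)=[CH:4][C:5](C)=[CH:6]1`. There C2-C7 forms, C1-C4 rises to a double bond, C6-C5 rises to a double bond, C7-C6 drops to a single bond and C5-C4 drops to a single bond. The other path is the shift towards the group, `C[C:2](=O)[C@:1]1(C)[CH:7]=[CH:6][C:5](C)=[CH:4]1>>C[C:2](=O)[C@@H:4]1[C:1](C)=[CH:7][CH:6]=[C:5]1C`. There C2-C4 forms, C1-C7 rises to a double bond, C5-C6 rises to a double bond, C4-C5 drops to a single bond and C6-C7 drops to a single bond. The reactants drawn for the two paths are mirror images, and either enantiomer can take either path. How far has each new bond come at its saddle point, and how high does each saddle point stand?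

Where does the acetyl carbon stand on its way to C7? The calculation finds C2-C7 at 1.96 Å and C2-C1 at 1.97 Å at the transition state of the shift to the remote carbon path. For the extent of bond change, the bond orders are of Wiberg's kind, in the IAO basis, at B3LYP-D3(BJ)/def2-SVP. Here C2-C7 has covered 41% of the way to its product bond order at the transition state of the shift to the remote carbon path, and C2-C1 is further along than C2-C7 at the transition state of the shift to the remote carbon path.

Where does it stand on its way to C4? The optimised structure has C2-C4 at 1.94 Å and C2-C1 at 1.95 Å at the transition state of the shift towards the group path. In bond order, C2-C4 has covered 42% of the way to its product bond order.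

How high is each barrier? Energies are given in electronic energy at ωB97M-V/def2-TZVP//B3LYP-D3(BJ)/def2-SVP in the gas phase, unless something else is named, and a barrier is counted from the reactant at its lowest located minimum. For the two saddle points, the barrier in electronic energy above the reactant at its lowest located minimum at ωB97M-V/def2-TZVP//B3LYP-D3(BJ)/def2-SVP in the gas phase on the shift to the remote carbon path, 30.2 kcal/mol, and that on the shift towards the group path, 30.0 kcal/mol, are about the same.

Does either path stand out? In the computed energies, the barrier in electronic energy above the reactant at its lowest located minimum at ωB97M-V/def2-TZVP//B3LYP-D3(BJ)/def2-SVP in the gas phase of the shift towards the group path and that of the shift to the remote carbon path lie 0.2 kcal/mol apart, which counts as about the same. On this evidence, the shift towards the group path and the shift to the remote carbon path lie too close to name a winner.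

What, then, separates the two transition states? In their position along the path, the transition state is central in both paths. For the bond that both paths break, the two paths are about the same in the C2-C1 distance and the share of its change in bond order that C2-C1 has made, all at the transition state. Each path also sets its own two changing bonds side by side: C2-C7 at the transition state of the shift to the remote carbon path, 1.96 Å, and C2-C1, 1.97 Å, are about the same. In the rival structure, C2-C4 at the transition state of the shift towards the group path, 1.94 Å, and C2-C1, 1.95 Å, are about the same.

The difference between the paths lies in the products as drawn. In `C[C:2](=O)[C@H:7]1[CH:6]=[C:5](C)[CH:4]=[C:1]1C` the acetyl group sits on C7, between C1 with its methyl group and C6 with its hydrogen. In `C[C:2](=O)[CH:4]1[C:1](C)=[CH:7][CH:6]=[C:5]1C` it sits on C4, between two ring carbons that each bear a methyl group. How do the two products compare in energy? For the two sides of each shift, the reaction energy in electronic energy between the separate, relaxed molecules of the two sides at ωB97M-V/def2-TZVP//B3LYP-D3(BJ)/def2-SVP in the gas phase on the shift to the remote carbon path, -0.7 kcal/mol, is higher than that on the shift towards the group path, -2.1 kcal/mol.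

And at the geometry's own level? There, the barrier in electronic energy above the reactant at its lowest located minimum at B3LYP-D3(BJ)/def2-SVP in the gas phase on the shift to the remote carbon path, 27.2 kcal/mol, and that on the shift towards the group path, 26.7 kcal/mol, are about the same.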